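Notes to self on this pair. The trifluoromethyl member: `C[C:9](=[O:7])[CH-:2][N+:4]#[C:3]C(F)(F)F>>C[c:9]1[o:7][c:3](C(F)(F)F)[n:4][cH:2]1`. The 1,3-dioxolan-2-yl member: `C[C:9](=[O:7])[CH-:2][N+:4]#[C:3]C1OCCO1>>C[c:9]1[o:7][c:3](C2OCCO2)[n:4][cH:2]1`. The pair shown is made of two reactions of a single class: each time, from left to right as drawn, a ring closure of a C-acyl nitrile ylide to an oxazole.

One swap separates the two drawings: the group on C3 is trifluoromethyl in the trifluoromethyl member and 1,3-dioxolan-2-yl in the 1,3-dioxolan-2-yl member. What comes next goes for both members. The left-hand side is an open chain: C9 is double-bonded to O7 and joined to C2, which carries one hydrogen and a formal minus charge; C2 is joined to N4, which has the formal plus charge and a triple bond to C3. The right-hand side is an oxazole with no formal charges. Its ring is five-membered. The ring atoms run O7, C3, N4, C2, C9 and back to O7. The new bond is C3-O7, and no link between two atoms is gone. With the ring written in localised double bonds, C9-O7 drops to a single bond, C2-C9 rises to a double bond, and C3-N4, triple on the left, is a double bond on the right. The changed group sits directly on C3, an atom whose bonds change: on the left at the carbon end of the triple bond, on the right on the ring carbon between O7 and N4.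

Gas phase and electronic energy are common to the four reaction energies; reaction energies are ranked with their signs, the more negative being the lower, and not ranked at 1.0 kcal/mol or less apart; reactants and products keep the structures optimised at B3LYP-D3(BJ)/def2-SVP, at whichever level their energy is computed; right-hand side less left-hand side, taken between the reactant and the product, each at its lowest located minimum: that is either member's reaction energy. Taken at B3LYP/def2-SVP, the reaction energy is -42.9 kcal/mol in the trifluoromethyl member's case and -39.6 kcal/mol in the 1,3-dioxolan-2-yl member's: a difference of 3.3 kcal/mol, and the trifluoromethyl member lies lower. The reaction energies at B3LYP-D3(BJ)/def2-SVP are -42.5 kcal/mol (the trifluoromethyl member) and -38.9 kcal/mol (the 1,3-dioxolan-2-yl member); the two differ by 3.6 kcal/mol, with the trifluoromethyl member the lower. The 1,3-dioxolan-2-yl member's reaction energy less the trifluoromethyl member's equals the energy of an exchange on paper, in which the 1,3-dioxolan-2-yl member's reaction runs forwards and the trifluoromethyl member's backwards. On going from B3LYP/def2-SVP to B3LYP-D3(BJ)/def2-SVP the reaction energy of the trifluoromethyl member shifts by +0.4 kcal/mol, the one of the 1,3-dioxolan-2-yl member by +0.7 kcal/mol; with its sign, the difference is +3.3 kcal/mol before and +3.6 kcal/mol after the change, 0.3 kcal/mol apart. In this class, where 40 pairs of 41 reactions are counted, 0.5 kcal/mol is the median size of a difference's change, 0.6 kcal/mol that of a reaction energy's shift; in eight pairs out of ten the change is 0.7 kcal/mol or less; ranking is possible at B3LYP/def2-SVP for 26 pairs: at B3LYP-D3(BJ)/def2-SVP the ranking comes out the same in 25, opposite in none, too close to call in 1; the pairs counted for the class include this pair. Given a further pair from this class, take the difference as it stands at B3LYP/def2-SVP and use that value at B3LYP-D3(BJ)/def2-SVP: eight pairs out of ten stay within 0.7 kcal/mol; of the 26 ranked pairs the ranking survives in 25; one reaction energy alone shifts by 0.6 kcal/mol in the median, more than the 0.5 kcal/mol of a difference but short of double; the accuracy of either level is not what these counts test. For this pair the rule is off by 0.3 kcal/mol, a miss within the 0.7 kcal/mol that covers eight pairs in ten; and the trifluoromethyl member keeps the lower reaction energy from B3LYP/def2-SVP to B3LYP-D3(BJ)/def2-SVP.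

How often such an estimate holds was counted on some computed cases of the class; for further cases it may hold less often.

With the geometries unchanged, a better level, ωB97M-V/def2-TZVP, gives reaction energies of -49.8 kcal/mol for the trifluoromethyl member and -47.0 kcal/mol for the 1,3-dioxolan-2-yl member.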